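`C[N-:6][N+:2]#[C:5]C(F)(F)F.COC(=O)O[CH:9]=[CH2:8]`

Student: How do the two molecules in this step join into one ring, and what happens along the way?

Tutor: Begin with the ring of five atoms in which the bonds change. C5, N2 and N6 come from the nitrile imine `C[N-:6][N+:2]#[C:5]C(F)(F)F`, and C8 and C9 come from the alkene `[CH2:8]=[CH:9]OC(=O)OC`. In the nitrile imine, N6 carries a methyl group and the negative formal charge, N2 carries the positive formal charge, and C5, joined to N2 by a triple bond, carries the trifluoromethyl group. In the alkene, C8 is the methylene end of the double bond, and C9 is the end that bears the oxygen of the carbonate group.

Now draw the ring as it stands in `COC(=O)O[C@H:9]1[CH2:8][C:5](C(F)(F)F)=[N:2][N:6]1C`. Go round it: C5 to N2, N2 to N6, N6 to C9, C9 to C8, and C8 back to C5. Two bonds form, C5-C8 and N6-C9. C5-N2 drops to a double bond, and C8-C9 drops to a single bond. The methyl group stays on N6, the trifluoromethyl group stays on C5, and the carbonate oxygen stays on C9. The drawn ring carries no formal charges.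

The step drawn here, read from left to right, is a 1,3-dipolar cycloaddition of a nitrile imine to an alkene.

Three things are open. Where along the path does the transition state lie? How high is the barrier? And do C5-C8 and N6-C9 change together, or one after the other?

Two conventions come in here. Charges are IAO charges and bond orders are Wiberg bond orders in the IAO basis. Unless something else is named, an energy here is an electronic energy at B3LYP-D3(BJ)/def2-SVP in the gas phase, and a barrier is counted from the complex of the two partners.

Now we can walk the path. For the place of the saddle point, the transition state comes at 26% of the stretch of the path in which the bonds change. Look at the two gaps in the ring there. 26% into the stretch of the path in which the bonds change, the electronic energy at B3LYP-D3(BJ)/def2-SVP in the gas phase stands at 5.9 kcal/mol above the complex of the two partners; C5-C8 is 2.30 Å long (bond order 0.24), N6-C9 is 2.54 Å long (0.16). Judged by how far the bond changes have come, the transition state is early.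

How high does the path stand at that saddle point? The calculation finds a 5.9 kcal/mol barrier in electronic energy above the complex of the two partners at B3LYP-D3(BJ)/def2-SVP in the gas phase. Beside it stands a 9.4 kcal/mol barrier in electronic energy above the complex of the two partners at ωB97M-V/def2-TZVP//B3LYP-D3(BJ)/def2-SVP in the gas phase.

That leaves the two new bonds and how their changes are spaced along the path. Along the path the bonds change in one stage. Along the path C5-C8 changes before N6-C9. Bond by bond, C5-C8 is half changed at 42% of the stretch of the path in which the bonds change, and N6-C9 is half changed at 59% of that stretch.

Keep your eye on the same two gaps in the ring as we go on to the next stop. 99% into the stretch of the path in which the bonds change, the electronic energy at B3LYP-D3(BJ)/def2-SVP in the gas phase stands at 51.2 kcal/mol below the complex of the two partners; C5-C8 is 1.52 Å long (bond order 0.99), N6-C9 is 1.62 Å long (0.90). At 99% of that stretch the path is not yet at its end: the energy there lies 17.2 kcal/mol above the minimum at the product end of the path. The calculation gives a -68.4 kcal/mol reaction energy in electronic energy between the minima at the two ends of the path at B3LYP-D3(BJ)/def2-SVP in the gas phase.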